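The forecaster pictured `N[CH2:1][CH:2](N)[CH:7]=[C:9]=[O:5]>>[O+:5]#[C-:9].N[CH2:1]/[CH:7]=[CH:2]\N` as a ketene shedding carbon monoxide in one motion with a shift of C1 from C2 to C7.

Take the left side atom by atom. C1 is a methylene carbon with an amino group on it. C1 is bonded to C2, which carries the second amino group and one hydrogen. C2 is bonded to C7, and C7 begins the short chain C7, C9, O5, with a double bond at each link. On the right stand carbon monoxide, made of C9 and O5, and an alkene with C2 and C7 joined by a double bond. C1 is now attached to C7, and the second amino group has stayed on C2. One bond forms, C1-C7, and two break, C2-C1 and C7-C9, while C2-C7 rises to a double bond and C9-O5 to a triple bond.

To the forecaster, losing the carbonyl alone would leave C7 as a free carbene, and that would be costly. The forecaster argued that the shift of C1 would avoid this, since the new double bond could develop as the carbonyl departs. It reasoned that the amino group on C2 should help by giving its lone pair to an empty orbital developing there. The forecaster judged that pulling the carbonyl out of a strong cumulated double bond should still weigh on the barrier.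

For the shape, the forecaster pictured C1, C2 and C7 as a bridged triangle. It expected a roughly symmetric bridge, with the forming C1-C7 bond somewhat longer than the breaking C2-C1 bond. The forecaster concluded that bond making and bond breaking would balance, and that the saddle point would lie near the middle of the path.

Now to the calculation. It locates a saddle point with a single imaginary frequency of 648i cm-1. What moves in that mode? C1-C7 makes up 66% of the stretching of the three forming and breaking bonds in the imaginary mode, and C2-C1 makes up 7% of the stretching of the three forming and breaking bonds in the imaginary mode.

Next come the distances, beginning with the new bond. For this bond the optimised structures have a C1-C7 distance of 1.51 Å at the product end of the path and a C1-C7 distance of 2.08 Å at the transition state. The forecast of 2.05 Å for C1-C7 was 0.03 Å too short, which counts as a hit.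

The bond that C1 leaves goes from a C2-C1 distance of 1.54 Å at the reactant end of the path to a C2-C1 distance of 2.25 Å at the transition state. As for the old bond, the forecast of 1.90 Å for C2-C1 was 0.35 Å too short. The link to the departing carbon goes from a C7-C9 distance of 1.32 Å at the reactant end of the path to a C7-C9 distance of 1.49 Å at the transition state.

A chemist also wants all the bonds on one scale. To that end, by bond order is meant the Wiberg bond order in the IAO basis, by charge the IAO charge, at B3LYP-D3(BJ)/def2-SVP. The computed values include a bond order of 0.36 for C1-C7 at the transition state and a bond order of 0.28 for C2-C1. Beside them stand a bond order of 1.20 for C2-C7 and a bond order of 1.84 for C9-O5.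

The two ketene carbons can be followed by charge as well. The departing one appears as C9 with a charge of 0.41 e at the reactant end of the path and C9 with a charge of -0.01 e at the transition state. Its neighbour appears as C7 with a charge of -0.39 e at the reactant end of the path and C7 with a charge of -0.22 e at the transition state.

How far has each bond come? C1-C7 has made 35% of its change in bond order, and C7-C9 has made 30% of its change in bond order. C2-C1 has made 72% of its change in bond order, and on average the three forming and breaking bonds stand at 45% of their change in bond order. The blind forecast that the transition state would be central holds: the saddle point is central. The path runs in one stage, and along the path C2-C1 changes before C1-C7. At the transition state, C2-C1 is further along than C1-C7. For these two bonds, breaking thus runs ahead of making, rather than balancing it as the forecaster had expected.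

That leaves the energy of the step. Barriers are counted from the minimum at the reactant end of the path; unless something else is named they are given in electronic energy, in the gas phase, at M06-2X/def2-TZVP//B3LYP-D3(BJ)/def2-SVP. The overall balance of the step is a reaction energy in electronic energy between the minima at the two ends of the path at M06-2X/def2-TZVP//B3LYP-D3(BJ)/def2-SVP in the gas phase that comes to -1.7 kcal/mol. For the height of the climb, the barrier in electronic energy above the minimum at the reactant end of the path in the gas phase, always with the saddle point and the minima on both sides as optimised at B3LYP-D3(BJ)/def2-SVP, comes to 76.4 kcal/mol at B3LYP-D3(BJ)/def2-SVP, 82.6 kcal/mol at ωB97M-V/def2-TZVP and 82.2 kcal/mol at M06-2X/def2-TZVP. The blind forecast of 42.0 kcal/mol for the barrier in electronic energy above the minimum at the reactant end of the path at M06-2X/def2-TZVP//B3LYP-D3(BJ)/def2-SVP in the gas phase was 40.2 kcal/mol too low.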